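I start with what the forecaster could see. It had the two drawn structures, the list of bonds that change, the level and the medium. It had no number from any calculation. I put myself in the same seat and read the drawing.

The reaction is `[CH2:3]=[NH+:2][CH2-:6].N[CH:8]=[CH2:9]>>N[CH:8]1[CH2:9][CH2:3][NH:2][CH2:6]1`. To name the molecules, partner A is `[CH2:3]=[NH+:2][CH2-:6]`, which bears N2, C3 and C6, and partner B is `[CH2:9]=[CH:8]N`, which bears C8 and C9. In partner A, the nitrogen N2 sits between two methylene ends, C3 and C6. It is drawn with a positive charge on N2 and a negative charge on C6. In partner B, an amino group stands on C8, and C9 is a bare methylene end. Two new bonds are needed. C8-C6 forms. C3-C9 forms. That closes a ring of five atoms, a saturated ring with N2 in it and the amino group on C8.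

Now the forecast. The forecaster reasoned that partner A would be a strong donor of electrons with a high occupied orbital. It expected additions of this kind to cross easily and at long distances. The forecaster thought the amino group would push electron density toward C9 and would spoil the orbital pairing somewhat. From that it expected a barrier that is still there to climb above the complex. On the two bonds, the forecaster argued that C9 should carry the bigger orbital weight and should be the open end. It expected C3-C9 to be the shorter contact at the saddle point. It expected C8-C6 to trail at the longer distance. The forecaster judged that the product should lie well below the reactants, so it expected the saddle point to come early.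

Next I take up what the calculation gives. I begin with geometry. The saddle point shows lengths of 2.44 Å for C8-C6 and 2.42 Å for C3-C9 at the transition state. Set side by side, C8-C6 at the transition state, 2.44 Å, and C3-C9, 2.42 Å, are about the same. At the end of the path the calculation gives C8-C6 at 1.55 Å at the product end of the path and C3-C9 at 1.56 Å.

How far have the bonds come? One convention is needed here: by bond order is meant the Wiberg bond order in the IAO basis, by charge the IAO charge, at B3LYP-D3(BJ)/def2-SVP. With that settled, C8-C6 has made 29% of its change in bond order at the transition state, and C3-C9 has made 30% of its change in bond order. On the course of the path, along the path C3-C9 and C8-C6 change together, and the path has a single stage.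

What do the orbitals say about the pairing? The calculation finds that the gap from the HOMO of partner A to the LUMO of partner B at B3LYP-D3(BJ)/def2-SVP, 5.5 eV, and the gap from the HOMO of partner B to the LUMO of partner A at B3LYP-D3(BJ)/def2-SVP, 5.6 eV, are about the same.

Now the energies. A convention comes in again: barriers are counted from the complex of the two partners; unless something else is named they are given in electronic energy, in the gas phase, at ωB97M-V/def2-TZVP//B3LYP-D3(BJ)/def2-SVP. The calculation gives a 10.1 kcal/mol barrier in electronic energy above the complex of the two partners at ωB97M-V/def2-TZVP//B3LYP-D3(BJ)/def2-SVP in the gas phase. Checking the other functionals, the same saddle point gives a barrier in electronic energy above the complex of the two partners in the gas phase of 10.2 kcal/mol at B3LYP-D3(BJ)/def2-SVP, 10.2 kcal/mol at M06-2X/def2-TZVP and 10.1 kcal/mol at ωB97M-V/def2-TZVP. For the whole step the calculation gives a reaction energy of -62.4 kcal/mol in electronic energy between the minima at the two ends of the path at ωB97M-V/def2-TZVP//B3LYP-D3(BJ)/def2-SVP in the gas phase.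

I go through the items one by one. On the barrier: the blind forecast of 10.0 kcal/mol for the barrier in electronic energy above the complex of the two partners at ωB97M-V/def2-TZVP//B3LYP-D3(BJ)/def2-SVP in the gas phase came out 0.1 kcal/mol too low, which counts as a hit. On the place of the saddle point: the blind forecast that the transition state would be early holds: the saddle point is early. On the bond at the amino-bearing carbon: the blind forecast of 2.45 Å for C8-C6 at the transition state came out 0.01 Å too long, which counts as a hit. On the bond at the methylene end: the forecast of 2.15 Å for C3-C9 came out 0.27 Å too short.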